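I begin with the drawing: `COc1ccc(-c2nc3cc(N4CCN(C5CCCC5)CC4)ccn3c2CN2CCCC2)[c:7]([O-:4])c1.[CH3:8][Cl:1]>>COc1ccc(-c2nc3cc(N4CCN(C5CCCC5)CC4)ccn3c2CN2CCCC2)[c:7]([O:4][CH3:8])c1.[Cl-:1]`. In the substrate, O4 carries the negative charge and sits on ring carbon C7. One ring neighbour of C7 bears a fused two-ring system, and that system carries the piperazine and pyrrolidine groups. The other neighbour of C7 bears only hydrogen, and the methoxy group stands on the next ring carbon. In the chloromethane, C8 is a methyl carbon: three hydrogens and Cl1, nothing else.

As drawn, from left to right, this step is a displacement of halide from an alkyl halide by an aryloxide.

I list the changes. O4-C8 forms. C8-Cl1 breaks. In the products, Cl1 stands alone as chloride, and O4 is neutral, bonded to C7 and C8.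

Now the questions. How long are these two bonds at the transition state? The optimised structure has lengths of 2.00 Å for O4-C8 and 2.23 Å for C8-Cl1 at the transition state. I set beside them C8-Cl1 measuring 1.80 Å at the reactant end of the path and O4-C8 measuring 1.42 Å at the product end of the path.

Next I need a measure of bonding, and by bond order is meant the Wiberg bond order from GFN2-xTB, by charge the GFN2-xTB charge, on the potential's geometries. How much of each bond is present at the transition state? The calculation finds a bond order of 0.39 for O4-C8 at the transition state and a bond order of 0.50 for C8-Cl1. What of C7-O4, with O4 charged in the substrate? Here I get a bond order of 1.30 for C7-O4.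

Which partner gives electrons? On the computed charges, the substrate has given up charge at the transition state, and the chloromethane has taken up charge at the transition state.

One question remains: how high is the barrier? For the energy, the level is OrbMol v2 in the gas phase, the energies are given in electronic energy and a barrier is counted from the complex of the two partners, unless something else is named. OrbMol v2 is a neural network potential trained on ωB97M-V/def2-TZVPD energies and forces; only one starting conformer was followed. In the calculation, this step has a 16.0 kcal/mol barrier.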